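Next to the metal the drawing puts a ring of carbons, an oxygen and a nitrogen: `[Rh+:2]<-1<-2<-3<-4(<-[c]5(C)[c]1([c]2([c-]4(C)[c]53C)C)C)([N:1](OC)C(=O)c1c(c(NC(=O)C2CCCC2)cc[cH:3]1)O)[O:6]C(C)=[O:4]>>[Rh+:2]<-1<-2<-3<-45(<-[O:6]=C([OH:4])C)(<-[c-]6(C)[c]1(C)[c]4([c]3(C)[c]26C)C)[N:1](C(c1[c:3]5ccc(c1O)NC(=O)C1CCCC1)=O)OC`

The ligands on Rh2 at the start include pentamethylcyclopentadienyl and acetate. N1 is the amide nitrogen of the substrate, and it also carries a methoxy group. Its carbonyl carbon sits on a benzene ring, which holds a hydroxyl group and, beside that, a second amide whose carbonyl leads to a cyclopentane ring. C3 is the benzene carbon on the other side of the carbon holding the first amide, and it carries H3. O6 is the acetate oxygen on Rh2, and O4 is the other oxygen of the same group. The charges drawn on the metal and on its ring cancel, and the complex is neutral. OrbMol v2 (a neural network potential) produced both geometries and energies.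

Here is the step in words. What happens here is a carbon-hydrogen cleavage at rhodium in which a bound carboxylate takes the hydrogen. By the drawing, Rh2-C3 and H3-O4 form, and C3-H3 breaks. In the end drawing a new ring holds Rh2, N1, the amide carbon, the benzene carbon beside C3, and C3 itself, while the former H3 sits on O4 of an acetic acid that keeps O6 on the metal. This is one step of the cycle, from a complex treated as formed.

The drawing leaves several things open. How far does C3 stand from Rh2 before the step begins? How far along is the hydrogen transfer at the saddle point, and along what line does H3 travel? Does O6 keep its place on the metal throughout? What does the energy count from?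

Geometry first, then, point by point along the path.

At the start C3 is within reach of Rh2, a contact that is not drawn. Rh2-C3 reads 2.19 Å at the saddle point, against 2.55 Å at the start and 2.04 Å at the end. At the start C3-H3 is 1.09 Å, at the saddle point 1.34 Å, and H3-O4 runs from 1.33 Å at the saddle to 0.99 Å at the end. The angle C3-H3-O4 is 165° at the saddle point. Rh2-O6 reads 2.12 Å at the saddle point, against 2.08 Å at the start and 2.20 Å at the end. At the saddle point the angle O6-Rh2-C3 comes to 102°, and the angle N1-Rh2-C3 is 77° at the saddle point and 78° at the end.

On to the energies, where a correction comes first. OrbMol v2 approximates ωB97M-V/def2-TZVPD; a small network taught at this level on similar steps corrected its electronic energies. Now for the values themselves. Gas-phase electronic energy is meant, counted from the starting minimum. The step passes through a saddle point 12.9 kcal/mol above the start. The barrier rests on one initial conformer. The barrier starts from the form with a free carboxylate arm, not from the chelate. End minus start comes to 0.2 kcal/mol, and the two count as level. Electronic energies contain no zero-point energy, while a hydrogen moves in this step.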